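`COC(=O)C[CH-:2][S@@+:7](C)[C:9](C)(C)[CH3:3]`

A methyl group, the formally negative carbon C2 and the carbon C9 are the three partners of the formally positive sulfur S7 in `COC(=O)C[CH-:2][S@@+:7](C)[C:9](C)(C)[CH3:3]`. C2 bears one hydrogen and a methylene group, which in turn carries the methyl ester group. C9 carries three methyl groups; one of them is C3, and H3 is one of its hydrogens. The reactant is drawn with a defined configuration at S7. The product side holds `COC(=O)C[CH2:2][S:7]C` and `C[C:9](C)=[CH2:3]`. As drawn, from left to right, this step is an alpha',beta elimination of a free sulfonium ylide over five centres, the ylide carbon taking the beta hydrogen, giving an alkene and a sulfide. The ester product has a sulfide at the end of its two-carbon chain, with S7 neutral and bonded to a methyl group and to C2. C2 no longer has a formal charge and is a methylene carbon, with H3 as its second hydrogen. The other product is isobutene, with two methyl groups on C9 and with C3 as its methylene end. H3-C2 is the new bond. C9-S7 breaks and H3-C3 breaks, H3 passing from C3 to C2. C3-C9 rises to a double bond. The sulfur of the sulfide has two carbon partners, and no configuration is drawn there. The geometries come from B3LYP-D3(BJ)/def2-SVP and stay the same at both levels; a reaction energy is the difference between the separate, relaxed molecules of the two sides; the comparison is of electronic energies in the gas phase. For this step the calculation gives a reaction energy of -29.9 kcal/mol at B3LYP-D3(BJ)/def2-SVP and of -29.4 kcal/mol at B3LYP-D3(BJ)/def2-TZVP; the shift is +0.5 kcal/mol. For this class (62 counted steps), the shift has its median at +1.6 kcal/mol; +0.6 kcal/mol to +2.6 kcal/mol holds eight of ten; this step is among those counted and lies under that span. With a further step of this class in hand, the estimate of the reaction energy at B3LYP-D3(BJ)/def2-TZVP is the value at B3LYP-D3(BJ)/def2-SVP plus 1.6 kcal/mol, give or take 1.0 kcal/mol, that span's farthest reach from its median; the margin tells how well the one level can stand in for the other in this class, not how accurate either is; 1.0 kcal/mol of margin on a median of 1.6 kcal/mol is more than half: what carries to a further step is the direction of the shift more than its size. This step by the rule: -29.9 kcal/mol plus 1.6 kcal/mol comes to -28.3 kcal/mol; the value computed at B3LYP-D3(BJ)/def2-TZVP is -29.4 kcal/mol, a gap of 1.1 kcal/mol, outside the margin; if the 1.6 kcal/mol is left out, the gap comes to 0.5 kcal/mol, which is less: this step fares better without the rule.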